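How far have the two bonds to the carbonyl carbon stretched at the saddle point, and how high is the climb to get there?

The step, with labels: `COc1ccc([C:6]2=[C:8](Cl)[C@@H:1]3CC[C@H:4]2[C:5]3=[O:7])cc1>>COc1ccc([C:6]2=[CH:4]CC[CH:1]=[C:8]2Cl)cc1.[C-:5]#[O+:7]`.

The step drawn here, read from left to right, is a cheletropic loss of carbon monoxide from a cyclic ketone to a diene.

Start with the drawing. C5 carries O7 and forms a one-atom bridge between the bridgeheads C1 and C4. C1-C5 breaks and C4-C5 breaks, and no new bond between separate atoms appears. The product is a six-membered ring with two carbon-carbon double bonds. Within the ring, C1-C8 rises to a double bond, C6-C4 rises to a double bond, and C8-C6 drops to a single bond; in the leaving carbon monoxide, C5-O7 rises to a triple bond. C8 bears the chlorine and C6 the methoxyphenyl ring, so the two bridgeheads have different neighbours.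

Does that difference show up in the two breaking bonds? The reactant has a C1-C5 distance of 1.54 Å at the reactant end of the path and a C4-C5 distance of 1.54 Å. At the saddle point, C1-C5 at the transition state, 2.15 Å, is longer than C4-C5, 2.05 Å.

The bond orders are of Wiberg's kind, in the IAO basis and the charges are IAO charges, at B3LYP-D3(BJ)/def2-SVP. In those terms, C1-C5 has made 60% of its change in bond order at the transition state, and C4-C5 has made 54% of its change in bond order.

Has the rest of the skeleton moved as well? The optimised saddle point has a C1-C8 bond order of 1.39, a C6-C4 bond order of 1.33 and a C8-C6 bond order of 1.33. On the leaving unit, the calculation has a C5-O7 bond order of 2.23.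

What happens to the charge on the leaving carbon? C5 carries a charge of 0.40 e on C5 at the reactant end of the path, and the calculation puts a charge of 0.19 e on C5 at the transition state.

Where does this structure lie between the two ends? The saddle point is central, and the path has a single stage.

Now the cost. Unless something else is named, barriers are counted from the reactant at its lowest located minimum and given in free energy (low modes after Grimme, 1 atm), in the gas phase, at ωB97M-V/def2-TZVP//B3LYP-D3(BJ)/def2-SVP. The calculation gives this step a 36.2 kcal/mol barrier above the reactant at its lowest located minimum, in free energy (low modes after Grimme, 1 atm) at ωB97M-V/def2-TZVP//B3LYP-D3(BJ)/def2-SVP in the gas phase.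

And where does it end? The computed step closes with a reaction energy of -5.6 kcal/mol between the separate, relaxed molecules of the two sides, in free energy (low modes after Grimme, 1 atm) at ωB97M-V/def2-TZVP//B3LYP-D3(BJ)/def2-SVP in the gas phase.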